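Let us put the step on the board: `c1(cccc([C@H]([C@](CCN(C)C)(O)c2cc(C)c[n:7]c2)c2cc3cc(ccc3nc2OC)Br)c1)F.[CH3:9][Br:5]>>c1c(c[n+:7](cc1C)[CH3:9])[C@@](CCN(C)C)(O)[C@H](c1c(nc2c(c1)cc(Br)cc2)OC)c1cccc(c1)F.[Br-:5]`. We begin with what sits around the reacting atoms. N7 is the ring nitrogen of the pyridine unit, and its two ring neighbours each carry a hydrogen. The next ring atoms out carry the methyl group on one side and, on the other, the carbon bearing the hydroxyl group and the dimethylaminoethyl chain. C9 carries three hydrogens and Br5. N7-C9 forms and C9-Br5 breaks, and in the product N7 bears a formal positive charge beside a bromide ion.

The change drawn is a halide displacement at carbon by the ring nitrogen of a pyridine-type heteroarene.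

What is open? How high is the saddle point, and in which kind of energy do we quote it? From which zero do we count, and how far apart do the zeros lie?

Before any number goes up, we fix the convention: the scale is gas-phase electronic energy, from the separated molecules, save where noted. OrbMol v2 (a neural network potential) gave the energies and coordinates.

We take the bare electronic energy to begin with, and the computation yields a barrier that comes to 21.7 kcal/mol above the separated molecules, in electronic energy. The path started from one starting conformer.

Next on the board is free energy. The treatment of low modes after Grimme places each vibration's entropy between that of a harmonic oscillator and that of a free rotor, closer to the rotor the softer the vibration, while zero-point energy and enthalpy stay harmonic. With that treatment in place, the saddle point carries a barrier that comes to 34.7 kcal/mol above the separated molecules, in free energy (low modes treated after Grimme, 298 K, 1 atm). Free energy in place of electronic energy lifts the barrier measured from the separate molecules by 13.0 kcal/mol.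

Now the zero itself. The two partners can be counted apart, or as the pair they make with each other. Taking the second zero, we write a barrier that comes to 27.6 kcal/mol above the two partners' complex, in electronic energy. The electronic barrier is 5.9 kcal/mol higher from the partners' complex than from the separated molecules. In free energy the same saddle point carries a barrier that comes to 29.7 kcal/mol above the complex of the two partners, in free energy. The potential was built to copy ωB97M-V/def2-TZVPD.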